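In `CC(=O)O[C:5]1=[C:6](C)[C:8](=[O:4])[C:9](=[O:10])[O:3]1>>CC(=O)O[C:5]([C:6](C)=[C:8]=[O:4])=[O:3].[C-:9]#[O+:10]` the bonds that have to break are O3-C9 and C9-C8, and the atoms of each bond on the product side are already neighbours in the reactant. As drawn, from left to right, this step is a loss of carbon monoxide from a furan-2,3-dione to an alpha-oxoketene. The reactant, `CC(=O)O[C:5]1=[C:6](C)[C:8](=[O:4])[C:9](=[O:10])[O:3]1`, is a five-membered ring with one oxygen among its ring atoms. O3 links C9 to C5, C5 and C6 share the ring double bond, and C8 and C9 are adjacent carbonyl carbons bearing O4 and O10. C5 also bears an acetyloxy group through that group's ester oxygen, and C6 bears a methyl group. The organic product, `CC(=O)O[C:5](=[O:3])[C:6](C)=[C:8]=[O:4]`, is an open chain. O3-C5 rises to a double bond, which makes C5 a carbonyl carbon attached to the acetyloxy group. C6-C5 drops to a single bond. C8-C6 rises to a double bond, and C6, C8 and O4 make up the ketene unit, with the methyl group on C6. The other product, `[C-:9]#[O+:10]`, is carbon monoxide, made up of C9 and O10: the drawing puts a formal negative charge on C9 and a formal positive charge on O10, and C9-O10, a double bond in the ring, is drawn as a triple bond. By reaction energy is meant the difference between the separate, relaxed molecules of the two sides; all energies are electronic energies in the gas phase; both levels are run on one set of geometries, from B3LYP-D3(BJ)/def2-SVP. At B3LYP-D3(BJ)/def2-SVP this step's reaction energy is 12.4 kcal/mol; at B3LYP-D3(BJ)/def2-TZVP it is 6.0 kcal/mol: a shift of -6.4 kcal/mol. Within the class, over 350 counted steps, the shift has its median at -6.6 kcal/mol; -7.7 kcal/mol to -6.1 kcal/mol holds eight of ten; this step is among those counted and lies inside that span. As to a further step of the class, take 6.6 kcal/mol off its reaction energy at B3LYP-D3(BJ)/def2-SVP to estimate the one at B3LYP-D3(BJ)/def2-TZVP, usually to within 1.1 kcal/mol, as far as that span reaches from the median; what the margin covers is the shift's spread among the counted steps, not the error of either level. On this step: 12.4 kcal/mol less 6.6 kcal/mol gives 5.8 kcal/mol; the value computed at B3LYP-D3(BJ)/def2-TZVP is 6.0 kcal/mol; the difference, 0.2 kcal/mol, is inside the margin.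

How often such an estimate holds was counted on some computed cases of the class; for further cases it may hold less often.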